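In `CCOc1cc[n:4][c:2]([N:6]=[N+:1]=[N-:7])c1>>CCOc1cc[n:4]2[c:2](c1)[n:6][n:1][n:7]2`, which bonds have to change, and how high is the barrier?

Start with the bonds, and read the numbers in the drawing as atom labels. One bond has to be made: N4-N7, from the ring nitrogen to the terminal nitrogen of the azide. No bond has to be broken outright. Two others stay in place while their bond orders change: C2-N6, which joins the ring carbon to the azide, and N1-N7, inside the azide. In the reactant, C2-N6 is drawn as a single bond and N1-N7 as a double bond.

Now take the structures slowly, atom by atom. C2 is the ring carbon next to N4, and it carries the chain N6, N1, N7. Walk from N4 through C2, N6 and N1 and you arrive at N7, so the new bond joins the two ends of that path. In the reactant, N4 has two neighbours, C2 and a ring carbon bearing hydrogen; in the product it has three, the third being N7. N7 starts with the single neighbour N1 and ends with two, N1 and N4. N6 keeps C2 and N1 as its neighbours.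

The product has a five-membered ring fused to the six-membered pyridine ring. C2 and N4 are the atoms that the two rings share. The reactant's drawing has a positive formal charge on N1 and a negative one on N7, and the product's drawing has no formal charges. The ethoxy group stands on the ring carbon para to N4, and none of its bonds changes. Nothing leaves and nothing comes in: the product holds exactly the atoms of the reactant.

So the height to ask about is that of the saddle point on the way from the azide to the fused rings.

No structure was relaxed in a solvent: each number there rests on single points at the gas-phase geometries and is set against the gas phase; energies are electronic, at B3LYP-D3(BJ)/def2-SVP, the barrier counted from the minimum at the reactant end of the path; 0.5 kcal/mol or less counts as about the same.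

For the closure of N4-N7, the calculation arrives at a barrier of 20.1 kcal/mol in the gas phase.

Acetonitrile lowers the barrier by 1.3 kcal/mol in the conductor-like model and lowers it by 2.0 kcal/mol in SMD.

Toluene lowers the barrier by 0.7 kcal/mol in the conductor-like model and lowers it by 1.4 kcal/mol in SMD.

Acetonitrile leaves the barrier 0.6 kcal/mol below where toluene leaves it, both in the conductor-like model.

By charge is meant the IAO charge.

The labelled atoms are the ring nitrogen N4, the ring carbon C2 and the azide nitrogens N6, N1 and N7, and the bonds that change at them are N4-N7, which forms, and C2-N6 and N1-N7, whose bond orders change.

The labelled atoms bear 0.38 e less charge, whatever its sign, at the transition state than at the reactant end of the path.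

Take 100 steps computed alike whose labelled atoms bear over 0.10 e less charge, signs aside, at the transition state: acetonitrile in the conductor-like model lowers the barrier in 31 of them, leaves it about the same in 36 and raises it in 33; this step is among the 31 with the lower barrier; in SMD acetonitrile lowers this step's barrier.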